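The question asks what happens along `F[C:6]1=[C:1](Cl)[CH2:3][C:9](=[O:7])[CH2:2]1>>[O+:7]#[C-:9].F[C:6](=[CH2:2])[C:1](Cl)=[CH2:3]`, at what cost in energy and through what geometry. The forecaster could see the structures and the bonds that change, but it could see no number of the calculation.

Read from the drawing, the reactant `[O:7]=[C:9]1[CH2:2][C:6](F)=[C:1](Cl)[CH2:3]1` is a five-membered ring. C9 carries O7 as a carbonyl group and is bonded to the methylene carbons C2 and C3. C2 is joined to C6, which bears the fluorine; C3 is joined to C1, which bears the chlorine; and C6-C1 is the ring double bond. C2-C9 and C3-C9 break, C2-C6 and C1-C3 rise to double bonds, and C6-C1 drops to a single bond. C9 and O7 leave as carbon monoxide `[C-]#[O+]`, and the remaining four carbons form the diene `C=C(F)C(=C)Cl`. As drawn, from left to right, this step is a cheletropic loss of carbon monoxide from a cyclic ketone to a diene.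

The forecaster reasoned that the cost would come from two strong carbon-carbon single bonds, with only partial compensation from the forming double bonds and the strengthening carbon-oxygen bond. It thought the halogens on C1 and C6 would do little to the bonds that break. The forecaster concluded that the barrier should stay close to that of the same ring without halogens. It judged that the product side would be uphill in electronic energy, and it inferred that the saddle should sit roughly midway. The transition state should then be central, in the forecaster's view, and neither early nor late. The forecaster pictured both breaking bonds as long and nearly equal, and it reasoned that the process should be essentially synchronous. It expected a small asymmetry between the two, with C3-C9 the longer at the saddle.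

Energy is the natural place to begin the answer. Energies are given in electronic energy at ωB97M-V/def2-TZVP//B3LYP-D3(BJ)/def2-SVP in the gas phase, unless something else is named, and a barrier is counted from the reactant at its lowest located minimum. The balance of the whole step comes out in the calculation as a 21.8 kcal/mol reaction energy in electronic energy between the separate, relaxed molecules of the two sides at ωB97M-V/def2-TZVP//B3LYP-D3(BJ)/def2-SVP in the gas phase. Next comes the question of what the surroundings do to the climb. Going from the gas phase to a conductor-like polarizable continuum model of toluene at B3LYP-D3(BJ)/def2-SVP, in electronic energy, moves the barrier, counted from the reactant at its lowest located minimum, by 0.9 kcal/mol, which counts as about the same, and going from the gas phase to the SMD (solvation model based on density) continuum model of toluene at B3LYP-D3(BJ)/def2-SVP, in electronic energy, raises the barrier, counted from the reactant at its lowest located minimum, by 3.0 kcal/mol. Going from the gas phase to a conductor-like polarizable continuum model of acetonitrile at B3LYP-D3(BJ)/def2-SVP, in electronic energy, raises the barrier, counted from the reactant at its lowest located minimum, by 1.6 kcal/mol, and going from the gas phase to the SMD (solvation model based on density) continuum model of acetonitrile at B3LYP-D3(BJ)/def2-SVP, in electronic energy, raises the barrier, counted from the reactant at its lowest located minimum, by 3.6 kcal/mol. The choice of functional is the remaining question about the height of the climb. With the saddle point and the minima on both sides kept as optimised at B3LYP-D3(BJ)/def2-SVP, the barrier in electronic energy above the reactant at its lowest located minimum in the gas phase comes to 53.9 kcal/mol at B3LYP-D3(BJ)/def2-SVP, 50.6 kcal/mol at B3LYP-D3(BJ)/def2-TZVP, 53.9 kcal/mol at M06-2X/6-311+G(d,p), 61.3 kcal/mol at PBE0-D3(BJ)/def2-SVP and 56.5 kcal/mol at ωB97M-V/def2-TZVP. The blind forecast of 50.0 kcal/mol for the barrier in electronic energy above the reactant at its lowest located minimum at ωB97M-V/def2-TZVP//B3LYP-D3(BJ)/def2-SVP in the gas phase lies 6.5 kcal/mol under the calculated value.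

The geometry of the saddle point is the second part of the answer. The calculation takes one breaking bond from C2-C9 measuring 1.54 Å at the reactant end of the path to C2-C9 measuring 2.16 Å at the transition state. The forecast of 2.16 Å for C2-C9 is exactly the calculated value and counts as a hit. Its partner goes from C3-C9 measuring 1.54 Å at the reactant end of the path to C3-C9 measuring 2.07 Å at the transition state. The forecast of 2.21 Å for C3-C9 is 0.14 Å longer than the calculated value and counts as a hit. C2-C9 at the transition state, 2.16 Å, is longer than C3-C9, 2.07 Å. The forecast that C3-C9 would be the longer of the two does not hold.

Lengths alone leave the other bonds of the ring unanswered, and electron counts can fill that gap. By bond order is meant the Wiberg bond order in the IAO basis, by charge the IAO charge, at B3LYP-D3(BJ)/def2-SVP. The two breaking bonds appear as C2-C9 with a bond order of 0.39 at the transition state and C3-C9 with a bond order of 0.44. The remaining ring bonds appear as C2-C6 with a bond order of 1.39, C1-C3 with a bond order of 1.37 and C6-C1 with a bond order of 1.34. On the oxygen side stands C9-O7 with a bond order of 2.26.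

The charges of the three carbons around the breaking bonds can be followed in the same way. The carbonyl carbon goes from C9 with a charge of 0.40 e at the reactant end of the path to C9 with a charge of 0.21 e at the transition state. One methylene carbon goes from C2 with a charge of -0.32 e at the reactant end of the path to C2 with a charge of -0.32 e at the transition state, and the other from C3 with a charge of -0.30 e at the reactant end of the path to C3 with a charge of -0.27 e at the transition state.

The last point is how far the step has come at its summit. C2-C9 has covered 59% of the way to its product bond order, and C3-C9 has covered 54% of the way to its product bond order. The two breaking bonds have made 57% of their change in bond order on average. Along the path the bonds change in one stage. The blind forecast that the transition state would be central holds: the transition state is central.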